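The exam question is how high the barrier of the reaction `COC[N+:6](=[CH2:7])[CH-:1]/[C:4](C)=[C:9](/C)[CH3:5]>>COC[N:6]([CH3:7])/[CH:1]=[C:4](/C)[C:9](C)=[CH2:5]` is, given that one and the same saddle point can be quoted as several different numbers.

H5-C7 forms. H5-C5 breaks. H5 starts on C5, a methyl carbon attached to C9, and ends on C7, the methylene carbon attached to N6. The other drawn bonds of the chain answer to this change. N6-C7 drops to a single bond, and the formal positive charge on N6 is gone in the product. C4-C1 rises to a double bond, and the formal negative charge on C1 is gone as well. C9-C4 drops to a single bond, and C5-C9 rises to a double bond. The drawn product thus has C1, C4, C9 and C5 in a chain of alternating double and single bonds, while C7 has become a methyl group on N6, which keeps its methoxymethyl group.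

The step drawn here, read from left to right, is a [1,6] shift of hydrogen from a methyl group, cis to the dipole on the far carbon of the vinyl group, to the methylene end of a vinyl azomethine ylide, giving an N-methyl-1-aminodiene.

Two questions stay open. How high does the saddle point stand above the reactant? How does that figure move on the way from one kind of energy to the next? Each figure below belongs to the one saddle point through which H5 passes between C5 and C7.

Unless something else is named, barriers are counted from the reactant at its lowest located minimum and given in electronic energy, in the gas phase, at ωB97M-V/def2-TZVP//B3LYP-D3(BJ)/def2-SVP.

The bare electronic energy comes first, and the calculation finds a 6.0 kcal/mol barrier in electronic energy above the reactant at its lowest located minimum at ωB97M-V/def2-TZVP//B3LYP-D3(BJ)/def2-SVP in the gas phase. The next kind of energy brings in the zero-point vibrations of reactant and saddle point. With them, the step has a 4.3 kcal/mol barrier in electronic energy with zero-point energy above the reactant at its lowest located minimum at ωB97M-V/def2-TZVP//B3LYP-D3(BJ)/def2-SVP in the gas phase. Enthalpy is the kind after that, and here the step shows a 3.6 kcal/mol barrier in enthalpy above the reactant at its lowest located minimum at ωB97M-V/def2-TZVP//B3LYP-D3(BJ)/def2-SVP in the gas phase. Going from electronic energy to enthalpy at B3LYP-D3(BJ)/def2-SVP in the gas phase lowers the barrier, counted from the reactant at its lowest located minimum, by 2.4 kcal/mol.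

Free energy comes next, and the harmonic treatment yields a 5.3 kcal/mol barrier in free energy (harmonic, 1 atm) above the reactant at its lowest located minimum at ωB97M-V/def2-TZVP//B3LYP-D3(BJ)/def2-SVP in the gas phase. Handling the low modes in the other way gives a 5.1 kcal/mol barrier in free energy (low modes after Grimme, 1 atm) above the reactant at its lowest located minimum at ωB97M-V/def2-TZVP//B3LYP-D3(BJ)/def2-SVP in the gas phase. Going from electronic energy to free energy (low modes after Grimme, 1 atm) at B3LYP-D3(BJ)/def2-SVP in the gas phase moves the barrier, counted from the reactant at its lowest located minimum, by 0.9 kcal/mol: the two values count as about the same.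

The standard state is the reference pressure or concentration at which every species is taken to stand when a free energy is quoted, a pressure for a gas and a molar concentration for a dissolved species. On the molar standard state, the harmonic treatment yields a 5.3 kcal/mol barrier in free energy (harmonic, 1 M) above the reactant at its lowest located minimum at ωB97M-V/def2-TZVP//B3LYP-D3(BJ)/def2-SVP in the gas phase. The treatment after Grimme on that standard state gives a 5.1 kcal/mol barrier in free energy (low modes after Grimme, 1 M) above the reactant at its lowest located minimum at ωB97M-V/def2-TZVP//B3LYP-D3(BJ)/def2-SVP in the gas phase.

Where does the step lead? It leads to `C=C(C)/C(C)=C\N(C)COC`, which carries no formal charge on any atom. The step has a reaction energy of -24.8 kcal/mol in electronic energy between the minima at the two ends of the path at B3LYP-D3(BJ)/def2-SVP in the gas phase. The path shows a reaction energy of -28.8 kcal/mol in electronic energy between the minima at the two ends of the path at ωB97M-V/def2-TZVP//B3LYP-D3(BJ)/def2-SVP in the gas phase.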